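Study note, reading the groups off the drawing: `O=c1o[cH:2][cH:7][cH:3][cH:1]1.COC(=O)[C:9](OC(C)=O)=[CH2:5]>>COC(=O)[C@@:9]1(OC(C)=O)[C@H:1]2C(=O)O[C@H:2]([CH:7]=[CH:3]2)[CH2:5]1`. C2 carries the ring oxygen, and C1 sits next to the ring carbonyl carbon. C7 and C3 lie between them, so C2, C7, C3 and C1 make up a chain of four ring carbons. On the alkene, C9 carries the methyl ester group and the acetoxy group, and C5 is a bare methylene end. The step drawn here, read from left to right, is a Diels-Alder reaction of a 2-pyrone with an alkene. Two bonds form, C1-C9 and C2-C5, and the drawing closes a bicyclic lactone with the ring carbonyl kept. C3-C7 rises to a double bond. C1-C3 drops to a single bond, and so do C7-C2 and C9-C5.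

Now what one would expect from the structures. The forecaster reasoned, mistakenly, that the ring oxygen would make C2 the most nucleophilic end of the four carbons (donation from that oxygen in fact makes the far end, C1, the nucleophilic one). It argued that the ester group would pull density out of the alkene and leave C5 as the electrophilic end. The forecaster thought that the two substituents on C9 would make that carbon harder for C1 to reach. On those lines C2-C5 should change before C1-C9. The forecaster expected one stage, with a single transition state and no intermediate. The transition state should be central in how far the bonds have come. The forecaster reasoned that the barrier would have to pay for the pyrone giving up some of its cyclic conjugation. It reasoned that forming a fully substituted carbon would add to the cost. It guessed a value for the barrier above the complex of the two partners.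

On to the path itself. What follows is electronic energy at B3LYP-D3(BJ)/def2-SVP in the gas phase wherever nothing else is named, with each barrier counted from the complex of the two partners. The charges are IAO charges and the bond orders are of Wiberg's kind, in the IAO basis. Where does the transition state lie? The transition state lies at 45% of the stretch of the path in which the bonds change. Look there at C2 and C5, then at C1 and C9. At 45% of the stretch of the path in which the bonds change the electronic energy at B3LYP-D3(BJ)/def2-SVP in the gas phase is 23.5 kcal/mol above the complex of the two partners, with C1-C9 at 2.37 Å (bond order 0.29), C2-C5 at 2.05 Å (0.47). The calculation finds a barrier in electronic energy above the complex of the two partners at B3LYP-D3(BJ)/def2-SVP in the gas phase that comes to 23.5 kcal/mol. Next to it stands a barrier in electronic energy above the complex of the two partners at ωB97M-V/def2-TZVP//B3LYP-D3(BJ)/def2-SVP in the gas phase that comes to 25.8 kcal/mol. On the height, the blind forecast of 22.0 kcal/mol for the barrier in electronic energy above the complex of the two partners at B3LYP-D3(BJ)/def2-SVP in the gas phase came out 1.5 kcal/mol too low, which counts as a hit. The blind forecast that the transition state would be central does not hold: judged by how far the bond changes have come, the transition state is early. The forecast that the path would run in one stage holds: along the path the bonds change in one stage.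

Now the two new bonds, C2-C5 and C1-C9. At the transition state, C2-C5 is further along than C1-C9. C2-C5 is half changed at 46% of the stretch of the path in which the bonds change, and C1-C9 is half changed at 59% of that stretch. On the sequence, the blind forecast that C2-C5 would change before C1-C9 along the path has the numbers leaning its way: they put C2-C5 ahead, though not by enough on every measure for a firm call.

Then C1-C9 and C2-C5 once more. At 96% of the stretch of the path in which the bonds change the electronic energy at B3LYP-D3(BJ)/def2-SVP in the gas phase is 5.9 kcal/mol below the complex of the two partners, with C1-C9 at 1.79 Å (bond order 0.82), C2-C5 at 1.56 Å (0.96). The point at 96% of that stretch is not the path's end: its energy stands 10.7 kcal/mol above the minimum at the product end of the path. The step has a -16.6 kcal/mol reaction energy in electronic energy between the minima at the two ends of the path at B3LYP-D3(BJ)/def2-SVP in the gas phase. B3LYP-D3(BJ)/def2-SVP puts this step's reaction energy too high: on the same geometries ωB97M-V/def2-TZVP gives -24.6 kcal/mol.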